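`CC/[CH:8]=[N+:4](/C)[O-:3].C[C:9](C(F)F)=[CH2:6]`

Ring to keep in mind: at the saddle point the reacting atoms O3, N4, C8, C9 and C6 form a ring of five, in this reaction: `CC/[CH:8]=[N+:4](/C)[O-:3].C[C:9](C(F)F)=[CH2:6]>>CC[C@@H:8]1[N:4](C)[O:3][CH2:6][C@@:9]1(C)C(F)F`.

As drawn, from left to right, this step is a 1,3-dipolar cycloaddition of a nitrone to an alkene.

Reading the structures: on the left, C8 carries an ethyl group and N4 a methyl group, with a formal plus charge on N4 and a formal minus charge on O3. In the alkene, C9 carries a methyl group and a difluoromethyl group, and C6 is the methylene end. Two bonds form, C8-C9 and O3-C6. C8-N4 drops to a single bond, and so does C9-C6. The saddle point is the exo one, with the methyl group as the reference.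

The saddle point and the minima on both sides were optimised at B3LYP-D3(BJ)/def2-SVP, and every other level here is a single point on those geometries. Open questions for later me: how high is the barrier at each level, and how large is the shift from the geometry's own level to each of the others? The level is B3LYP-D3(BJ)/def2-SVP in the gas phase, the energies are given in electronic energy and a barrier is counted from the separated molecules, unless something else is named.

Shifts come before barriers. The first level in the row differs from the reference in both its basis set and its dispersion term. With B3LYP-D3(BJ)/def2-SVP as the reference, B3LYP/6-31G(d)//B3LYP-D3(BJ)/def2-SVP gives a barrier, counted from the separated molecules, that is 9.8 kcal/mol higher, in electronic energy in the gas phase. The next comparison keeps the basis set and takes out the dispersion term alone. At B3LYP-D3(BJ)/def2-SVP, in electronic energy, the D3(BJ) dispersion term lowers the barrier, counted from the separated molecules, by 10.0 kcal/mol. Then the dispersion term stays and the basis set changes. With B3LYP-D3(BJ)/def2-SVP as the reference, B3LYP-D3(BJ)/def2-TZVP//B3LYP-D3(BJ)/def2-SVP gives a barrier, counted from the separated molecules, that is 6.4 kcal/mol higher, in electronic energy in the gas phase. The final level in the row keeps that basis set and brings in another functional. With B3LYP-D3(BJ)/def2-SVP as the reference, ωB97M-V/def2-TZVP//B3LYP-D3(BJ)/def2-SVP gives a barrier, counted from the separated molecules, that is 5.9 kcal/mol higher, in electronic energy in the gas phase.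

Now the barriers themselves, with the geometry's own level at the head and the others in the same order. On the geometries optimised at B3LYP-D3(BJ)/def2-SVP, the saddle point's and those of the minima on both sides, the barrier in electronic energy above the separated molecules in the gas phase comes to 10.8 kcal/mol at B3LYP-D3(BJ)/def2-SVP, 20.6 kcal/mol at B3LYP/6-31G(d), 20.8 kcal/mol at B3LYP/def2-SVP, 17.2 kcal/mol at B3LYP-D3(BJ)/def2-TZVP and 16.7 kcal/mol at ωB97M-V/def2-TZVP.

What about the energy between the two ends of the step, level by level? The geometry's own level comes with a reaction energy of -26.8 kcal/mol at B3LYP-D3(BJ)/def2-SVP in the gas phase, in electronic energy, between the separate, relaxed molecules of the two sides. Next in the row stands a reaction energy of -19.4 kcal/mol at B3LYP/6-31G(d)//B3LYP-D3(BJ)/def2-SVP in the gas phase, in electronic energy, between the separate, relaxed molecules of the two sides. Then comes a reaction energy of -17.8 kcal/mol at B3LYP/def2-SVP//B3LYP-D3(BJ)/def2-SVP in the gas phase, in electronic energy, between the separate, relaxed molecules of the two sides. After that the calculation has a reaction energy of -18.0 kcal/mol at B3LYP-D3(BJ)/def2-TZVP//B3LYP-D3(BJ)/def2-SVP in the gas phase, in electronic energy, between the separate, relaxed molecules of the two sides. The row closes with a reaction energy of -29.9 kcal/mol at ωB97M-V/def2-TZVP//B3LYP-D3(BJ)/def2-SVP in the gas phase, in electronic energy, between the separate, relaxed molecules of the two sides.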